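`CC(=O)c1ccc(/[C:2](=[CH:5]/[C:7](C)=[O:9])[CH3:4])cc1`

Two methyl groups sit on the reacting chain, the one at C4 on C2 and a second one on C7, and C2 also carries the aryl ring: `CC(=O)c1ccc(/[C:2](=[CH:5]/[C:7](C)=[O:9])[CH3:4])cc1>>CC(=O)c1ccc([C:2](/[CH:5]=[C:7](/C)[OH:9])=[CH2:4])cc1`.

The step drawn here, read from left to right, is a [1,5] sigmatropic shift of hydrogen from a methyl group, cis to the carbonyl group, to the oxygen of an enone or enal, giving a dienol.

On the left stands an enone. The ketone carbon C7 holds O9 in a double bond, and C5 links C7 to C2, with C2-C5 drawn as the carbon-carbon double bond. The aryl ring is a benzene ring, and para to C2 it bears an acetyl group, a second ketone in the molecule. C5 carries one hydrogen. C4 carries three, and H4 is one of them. On the right stands the dienol, with its hydroxyl group on C7 and a methylene end at C4 that holds two hydrogens. Across C5-C7 the drawing puts O9 cis to C2. Both sides are neutral as drawn, with no formal charge on any atom.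

C4, C2, C5, C7 and O9 make an unbranched chain of five atoms, and H4 is bonded to one end of it on the left and to the other end on the right. H4-O9 is the new bond on the product side, and H4-C4 is gone. C4-C2 rises to a double bond, and C2-C5 drops to a single bond. C5-C7 rises to a double bond, and C7-O9 drops to a single bond.

The level is B3LYP-D3(BJ)/def2-SVP in the gas phase, for geometries and harmonic frequencies too; the class is one in which one molecule becomes another; a reaction energy here is the product side's energy less the reactant side's, taken between the reactant and the product, each at its lowest located minimum; each species counts as an ideal gas at 1 atm, 298.15 K.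

In electronic energy the reaction energy is 9.8 kcal/mol, in free energy 11.0 kcal/mol: this step's correction comes to +1.2 kcal/mol.

By itself the entropy term is +1.0 kcal/mol: no molecule is gained or lost, so little free motion is traded for vibration or back; beside the entropy term stands +0.2 kcal/mol of zero-point energy and thermal enthalpy.

Whatever the class, over 14,077 computed steps in which one molecule becomes another, the largest with 26 non-hydrogen atoms, 0.0 kcal/mol is the median correction, and from -1.7 kcal/mol to +2.8 kcal/mol lie four in five; without a class to go by, the estimate is the electronic reaction energy itself, give or take 2.8 kcal/mol.

Within the class, over 153 counted steps, the correction has its median at +1.3 kcal/mol; +0.9 kcal/mol to +1.9 kcal/mol holds four of five; the step told here stands inside that range.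

For a further step of the class: add 1.3 kcal/mol to its electronic reaction energy to obtain the one in free energy; margin 0.6 kcal/mol, as far as that range reaches from the median; such a margin covers the correction alone and says nothing of how accurate either reaction energy is.

On this step the coarser rule adds nothing: 9.8 kcal/mol against 11.0 kcal/mol computed, 1.2 kcal/mol apart, inside the coarser rule's margin of 2.8 kcal/mol.

The class's rule yields 9.8 kcal/mol plus 1.3 kcal/mol, that is 11.1 kcal/mol, and leaves 0.1 kcal/mol to the computed 11.0 kcal/mol: inside the class's margin of 0.6 kcal/mol; the nearer estimate is the class's.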